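Bonds to account for in `COc1ccc([C@@H:2]([CH2:1][CH:6]=[CH2:4])[CH:7]=[CH2:5])cc1>>COc1ccc(/[CH:2]=[CH:7]/[CH2:5][CH2:4][CH:6]=[CH2:1])cc1`: C4-C5 forms and C1-C2 breaks. The step drawn here, read from left to right, is a Cope rearrangement. Reading the drawing, C2 carries the methoxyphenyl group and is joined to C1 and C7 in the reactant. C6-C1 rises to a double bond. C2-C7 rises to a double bond as well. C4-C6 drops to a single bond, and so does C7-C5. In the product the methoxyphenyl group is still on C2, and C2 is no longer a stereocentre. At the saddle point the reacting atoms form a ring of six atoms, with a boat shape.

The saddle point and the minima on both sides were optimised at B3LYP-D3(BJ)/def2-SVP, and every other level in these notes is a single point on those geometries. How high is the saddle point above the reactant? How far does that number differ from level to level? And what does the reaction energy come to at each one?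

Convention for these notes: unless the sentence names something else, read every energy as electronic energy at B3LYP-D3(BJ)/def2-SVP in the gas phase and every barrier as measured from the reactant at its lowest located minimum. Start with the level of the geometries themselves. For the climb to the saddle point, the calculation gives a 34.4 kcal/mol barrier in electronic energy above the reactant at its lowest located minimum at B3LYP-D3(BJ)/def2-SVP in the gas phase. Between the two end structures there is a reaction energy that comes to -6.0 kcal/mol in electronic energy between the reactant and the product, each at its lowest located minimum at B3LYP-D3(BJ)/def2-SVP in the gas phase.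

Now the single points, starting with the other B3LYP level, B3LYP/6-31G(d). Here the saddle point sits at a 36.6 kcal/mol barrier in electronic energy above the reactant at its lowest located minimum at B3LYP/6-31G(d)//B3LYP-D3(BJ)/def2-SVP in the gas phase. The two ends of the step are separated by a reaction energy that comes to -8.2 kcal/mol in electronic energy between the reactant and the product, each at its lowest located minimum at B3LYP/6-31G(d)//B3LYP-D3(BJ)/def2-SVP in the gas phase. Set against B3LYP-D3(BJ)/def2-SVP, B3LYP/6-31G(d)//B3LYP-D3(BJ)/def2-SVP raises the barrier, counted from the reactant at its lowest located minimum, by 2.2 kcal/mol; both barriers are in electronic energy in the gas phase.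

Next comes M06-2X/def2-TZVP, on those same optimised structures. This single point has a 41.1 kcal/mol barrier in electronic energy above the reactant at its lowest located minimum at M06-2X/def2-TZVP//B3LYP-D3(BJ)/def2-SVP in the gas phase. For the overall step it has a reaction energy that comes to -4.6 kcal/mol in electronic energy between the reactant and the product, each at its lowest located minimum at M06-2X/def2-TZVP//B3LYP-D3(BJ)/def2-SVP in the gas phase. Set against B3LYP-D3(BJ)/def2-SVP, M06-2X/def2-TZVP//B3LYP-D3(BJ)/def2-SVP raises the barrier, counted from the reactant at its lowest located minimum, by 6.7 kcal/mol; both barriers are in electronic energy in the gas phase.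

Two single points remain, taken one after the other. With the def2-SVP basis set the calculation arrives at a 44.1 kcal/mol barrier in electronic energy above the reactant at its lowest located minimum at ωB97X-D/def2-SVP//B3LYP-D3(BJ)/def2-SVP in the gas phase. The overall step comes with a reaction energy that comes to -4.9 kcal/mol in electronic energy between the reactant and the product, each at its lowest located minimum at ωB97X-D/def2-SVP//B3LYP-D3(BJ)/def2-SVP in the gas phase. Set against B3LYP-D3(BJ)/def2-SVP, ωB97X-D/def2-SVP//B3LYP-D3(BJ)/def2-SVP raises the barrier, counted from the reactant at its lowest located minimum, by 9.7 kcal/mol; both barriers are in electronic energy in the gas phase.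

Then the def2-TZVP basis set, which leaves the saddle point at a 43.6 kcal/mol barrier in electronic energy above the reactant at its lowest located minimum at ωB97X-D/def2-TZVP//B3LYP-D3(BJ)/def2-SVP in the gas phase. For the overall step, this single point has a reaction energy that comes to -4.4 kcal/mol in electronic energy between the reactant and the product, each at its lowest located minimum at ωB97X-D/def2-TZVP//B3LYP-D3(BJ)/def2-SVP in the gas phase. Set against B3LYP-D3(BJ)/def2-SVP, ωB97X-D/def2-TZVP//B3LYP-D3(BJ)/def2-SVP raises the barrier, counted from the reactant at its lowest located minimum, by 9.2 kcal/mol; both barriers are in electronic energy in the gas phase.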